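`[N-:9]=[N+:2]=[O:7].COC(=O)CN1C(=O)[CH:3]=[CH:1]C1=O>>COC(=O)CN1C(=O)[C@@H:3]2[O:7][N:2]=[N:9][C@@H:1]2C1=O`

Of the three atoms in the linear nitrogen-nitrogen-oxygen partner and the two alkene carbons of the imide ring, is it the central nitrogen whose charge changes most on the way to the transition state?

One partner is the three-atom chain drawn with a positive central nitrogen and a negative end nitrogen. The other is a five-membered cyclic imide whose ring nitrogen bears a methylene group and a methyl ester. O7-C3 forms and N9-C1 forms, and a second five-membered ring is fused onto the imide.

For the two partners, the reactant end of the path is one complex in which the two partners lie side by side.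

In e, and in the order reactant end of the path, transition state, product end, the labelled atoms bear these IAO charges, at B3LYP-D3(BJ)/def2-SVP: O7 -0.30, -0.25, -0.26; N2 0.48, 0.31, 0.11; N9 -0.17, -0.13, -0.12; C3 -0.16, -0.11, 0.00; C1 -0.17, -0.18, -0.11.

On the central nitrogen of the chain, the atom drawn with the formal positive charge between O7 and N9, the calculation is plain: among the labelled atoms N2 has become more negative by 0.17 e on the way to the transition state, more than any other.

Once more in the order reactant end of the path, transition state, product end, the bonds that change have these Wiberg orders (IAO basis, at B3LYP-D3(BJ)/def2-SVP): O7-C3 0.00, 0.38, 0.94; N9-C1 0.00, 0.47, 0.97; O7-N2 1.53, 1.39, 1.02; C3-C1 1.86, 1.39, 0.98; N9-N2 2.37, 2.09, 1.94.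

Over the bonds that form or break (O7-C3 and N9-C1), and not over those that only change their order, the synchronicity at the transition state comes to 0.92; at 1 all of them would have gone through the same share of their change in bond order.

The transition state has a single imaginary frequency of 493i cm-1; of the stretching of the two forming bonds in that mode N9-C1 makes up the largest share, 60%.

N2 stays bonded to its two chain neighbours in the new ring and makes no bond to carbon. The Wiberg orders of an atom's own changing bonds, summed at the reactant end of the path, then at the transition state, then at the product end: N2 (O7-N2 and N9-N2): 3.90, 3.48, 2.96, with a value at the transition state that is neither its lowest nor its highest by as much as 0.10.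

For the ring closure onto the imide alkene the computed result is a 28.5 kcal/mol barrier in electronic energy above the separated molecules at ωB97M-V/def2-TZVP//B3LYP-D3(BJ)/def2-SVP in the gas phase.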